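As drawn, the step `FC(F)(F)[C:4]1=[C:3](c2cccnc2)[C@@H:8]2CC[C@H:1]1[C:6]2=[O:7]>>[O+:7]#[C-:6].FC(F)(F)[C:4]1=[CH:1]CC[CH:8]=[C:3]1c1cccnc1` has a trifluoromethyl group on C4, next to C1, and a pyridyl group on C3, next to C8. As drawn, from left to right, this step is a cheletropic loss of carbon monoxide from a cyclic ketone to a diene.

The reactant is a bridged bicyclic ketone. Its bridgehead carbons C1 and C8 are joined by three bridges: the carbonyl carbon C6 alone, a pair of methylene carbons, and the alkene pair C4 and C3, with C4 bonded to C1 and C3 bonded to C8. C6 carries no hydrogen, and its partners are C1, C8 and O7. Both reacting ring bonds stand at this one carbon: C8-C6 breaks and C1-C6 breaks. No bond joins two atoms that were unbonded in the reactant. C6 leaves with O7 as carbon monoxide, the smaller of the two products. C6-O7 is drawn double in the ketone and triple in carbon monoxide, where a formal positive charge stands on O7 and a formal negative charge on C6. The other product is a six-membered carbocycle with two conjugated carbon-carbon double bonds. In that ring, C4-C1 rises to a double bond, C8-C3 rises to a double bond, and C3-C4 drops to a single bond. C1 and C8 are saturated centres of defined configuration in the reactant; in the diene each is an alkene carbon with one hydrogen, at an outer end of the diene, and the two substituted carbons C4 and C3 are its inner pair.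

The energies are electronic, in the gas phase; only the level of the energy changes: the geometries are those of B3LYP-D3(BJ)/def2-SVP; by reaction energy is meant the difference between the separate, relaxed molecules of the two sides. From M06-2X/def2-TZVP to ωB97M-V/def2-TZVP this step's reaction energy goes from 5.8 kcal/mol to 7.9 kcal/mol: a shift of +2.1 kcal/mol. Within the class, over 454 counted steps, the median shift is +1.8 kcal/mol, with eight of ten between +1.0 kcal/mol and +2.6 kcal/mol; this step is among those counted and lies inside that span. As to a further step of the class, add 1.8 kcal/mol to its reaction energy at M06-2X/def2-TZVP to estimate the one at ωB97M-V/def2-TZVP, usually to within 0.8 kcal/mol (how far the span above reaches from its median); that margin is on the change of level alone. Applied to this step, the rule turns 5.8 kcal/mol into 7.6 kcal/mol (plus 1.8 kcal/mol); at ωB97M-V/def2-TZVP the calculation gives 7.9 kcal/mol; 0.3 kcal/mol apart, inside the margin.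

How often such an estimate holds was counted on some computed cases of the class; for further cases it may hold less often.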